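Which bonds have to be made and broken in `C1CO[B:7]([CH2:3][C:2]#[CH:4])O1.[CH2:8]=[O:5]>>C1CO[B:7]([O:5][CH2:8][CH:4]=[C:2]=[CH2:3])O1`? C4-C8 forms, B7-O5 forms, and C3-B7 breaks. The step drawn here, read from left to right, is a propargylboration of an aldehyde, in which the far end of the triple bond takes the carbonyl carbon over a ring of six. What do you have on the left? Two molecules. In the first, boron sits in a five-membered ring with two oxygens and two carbons, and B7 has one further bond, to C3, a methylene carbon. C3 is joined to C2, and C2 is triple-bonded to C4, a terminal carbon with one hydrogen. The second molecule is formaldehyde, with O5 double-bonded to C8; look at C8 and you see two hydrogens and no carbon group. And on the right? One molecule, in which O5 bridges B7 and C8, and C8 has become a methylene carbon attached to C4. O5-C8 drops to a single bond. C2-C3 rises to a double bond, and C4-C2 drops to a double bond, which gives an allene with C2 at its centre, C4 bearing its hydrogen and the chain ending at C3 as a methylene end. What about formal charges? You find none on any atom, on either side. The class is one in which two molecules become one; energies, geometries and harmonic frequencies alike come from B3LYP-D3(BJ)/def2-SVP, gas phase; both reaction energies are differences between the separate, relaxed molecules of the two sides, product side less reactant side; free energies are for ideal gases at 298.15 K, each species at 1 atm. This step has an electronic reaction energy of -51.0 kcal/mol; in free energy it stands at -34.7 kcal/mol: a correction of +16.3 kcal/mol. +13.2 kcal/mol is the entropy term by itself: two freely moving molecules have become one, which trades translation and rotation for vibration; zero-point energy and thermal enthalpy make up the other +3.1 kcal/mol of the correction. For the 22,021 computed steps of whatever class in which two molecules become one, the largest with 28 non-hydrogen atoms, the corrections centre on a median of +18.1 kcal/mol, with four in five between +16.1 kcal/mol and +19.7 kcal/mol; a step of an unknown class can go by this: add 18.1 kcal/mol to its electronic reaction energy, give or take 2.0 kcal/mol. That count is mostly of cycloadditions, though, and a whole class of any kind can lie outside its margin, often at about 15 kcal/mol. Set apart as this class, 34 counted steps show a median correction of +15.9 kcal/mol, with +14.8 kcal/mol to +16.7 kcal/mol for four in five; this step lies inside that range. The class's rule gives a further step's reaction energy in free energy as its electronic reaction energy plus 15.9 kcal/mol, give or take 1.1 kcal/mol, as far as that range reaches from the median; it is the correction's spread that the margin measures: how accurate the reaction energy is at this level is another matter. For this step the count of molecules alone leads to -32.9 kcal/mol, the calculation to -34.7 kcal/mol: a gap of 1.8 kcal/mol, inside the count's margin of 2.0 kcal/mol. Worked with the class's median, -51.0 kcal/mol plus 15.9 kcal/mol comes to -35.1 kcal/mol, 0.4 kcal/mol from the computed -34.7 kcal/mol, inside the class's margin of 1.1 kcal/mol; on this step the class's rule is the closer of the two.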